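`[CH:6]#[N+:9][NH-:2].C/[CH:4]=[CH:3]/C1CCC1`

Question: as the two molecules of this step join, which bonds change, where on the path does the transition state lie, and how high is its barrier?

The bonds change in a ring of five atoms: C6, N9 and N2 of the one partner, and C3 and C4 of the other. The step as drawn is `[CH:6]#[N+:9][NH-:2].C/[CH:4]=[CH:3]/C1CCC1>>C[C@@H:4]1[NH:2][N:9]=[CH:6][C@H:3]1C1CCC1`. As drawn, from left to right, this step is a 1,3-dipolar cycloaddition of a nitrile imine to an alkene.

In the nitrile imine, C6 carries one hydrogen and is triply bonded to N9, which bears a positive formal charge. N9 is singly bonded to N2, which carries one hydrogen and a negative formal charge. In the alkene, C3 and C4 are joined by a double bond; C4 carries a methyl group and C3 carries a cyclobutyl ring.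

Two bonds form, C6-C3 and N2-C4, and they close a new ring that contains both nitrogens. C3-C4 drops to a single bond. The product has C6 doubly bonded to N9 and N9 singly bonded to N2, and neither formal charge remains in it. The methyl group stays on C4 and the cyclobutyl ring on C3, and each of these two carbons is a stereocentre in the product.

Following these changes along the path takes numbers for the energy and for the bonds. Here the level is B3LYP-D3(BJ)/def2-SVP in the gas phase, energies are told in electronic energy and a barrier is measured from the complex of the two partners, save where something else is named, and by bond order is meant the Wiberg bond order in the IAO basis, by charge the IAO charge.

The atoms to look at are the two pairs that must join, C6 with C3 and N2 with C4. At 2% of the stretch of the path in which the bonds change, the electronic energy at B3LYP-D3(BJ)/def2-SVP in the gas phase is 5.5 kcal/mol above the complex of the two partners, with C6-C3 at 2.70 Å (bond order 0.06), N2-C4 at 2.71 Å (0.05).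

Where on the path does the transition state lie? The transition state lies at 34% of the stretch of the path in which the bonds change.

How high does it stand above the complex of the two partners? The calculation finds a barrier that comes to 10.4 kcal/mol above the complex of the two partners, in electronic energy at B3LYP-D3(BJ)/def2-SVP in the gas phase. Beside it stands a barrier that comes to 12.5 kcal/mol above the complex of the two partners, in electronic energy at ωB97M-V/def2-TZVP//B3LYP-D3(BJ)/def2-SVP in the gas phase.

How far have the two forming bonds come at that point? At the transition state the two forming bonds stand, on average, at 25% of their change in bond order; under 40% counts as early and over 60% as late, so it is early; the per cent of the stretch measures something else, the place on the way. Along the path the bonds change in one stage.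

C6-C3 and N2-C4 are again the bonds to look at. At 99% of the stretch of the path in which the bonds change, the electronic energy at B3LYP-D3(BJ)/def2-SVP in the gas phase is 45.5 kcal/mol below the complex of the two partners, with C6-C3 at 1.57 Å (bond order 0.97), N2-C4 at 1.68 Å (0.89).

From the point at 99% of that stretch the energy has 12.5 kcal/mol yet to fall to the minimum at the product end of the path. The step has a reaction energy that comes to -58.0 kcal/mol between the minima at the two ends of the path, in electronic energy at B3LYP-D3(BJ)/def2-SVP in the gas phase.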